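`C[Si:4](C)(C)[C:7](c1cccc(C#N)c1)=[O:1]`

Si4-O1 and Si4-C7 are the two bonds at stake in `C[Si:4](C)(C)[C:7](c1cccc(C#N)c1)=[O:1]>>C[Si:4](C)(C)[O:1][C:7]c1cccc(C#N)c1`. As drawn, from left to right, this step is a 1,2-shift of silicon from carbon to oxygen in an acylsilane. On the left-hand side, C7 is a carbonyl carbon: it has a double bond to O1 and single bonds to Si4 and to a benzene ring. Si4 carries three methyl groups, making it a trimethylsilyl group. The benzene ring has a cyano group meta to C7. Reading across the arrow, Si4-C7 breaks and Si4-O1 forms as a new bond, as silicon passes from C7 to O1. C7-O1 drops to a single bond. On the right-hand side, O1 is an ether-type oxygen with two single bonds, one to Si4 and one to C7. C7 now has only two bonds, one to O1 and one to the ring, and it is drawn with no hydrogen, making it a carbene carbon. Both sides are neutral as drawn and contain the same atoms, so the two molecules are isomers. Both levels are run on one set of geometries, from B3LYP-D3(BJ)/def2-SVP; a reaction energy is the difference between the reactant and the product, each at its lowest located minimum; all energies are electronic energies in the gas phase. This step's reaction energy is 21.2 kcal/mol at M06-2X/def2-TZVP and 21.7 kcal/mol at ωB97M-V/def2-TZVP: a shift of +0.5 kcal/mol. Within the class, over 105 counted steps, shifts run from +0.3 kcal/mol to +0.8 kcal/mol in eight cases of ten, with a median of +0.6 kcal/mol; this step is among those counted and lies inside that span. As to a further step of the class, add 0.6 kcal/mol to the value at M06-2X/def2-TZVP, and the result estimates that step's reaction energy at ωB97M-V/def2-TZVP, give or take 0.3 kcal/mol, that span's farthest reach from its median; such a margin covers the move from one level to the other and says nothing of the error left at the second. For this step the rule yields 21.2 kcal/mol plus 0.6 kcal/mol, that is 21.8 kcal/mol, against 21.7 kcal/mol at ωB97M-V/def2-TZVP; the difference, 0.1 kcal/mol, is inside the margin.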